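`CC[S@H+:2][Si-:8](C1CC1)C1CC1`

Sulfur S2 carries an ethyl group, a hydrogen H2 and a bond to silicon Si8, and it bears a formal plus charge. Si8 carries two cyclopropyl groups and a formal minus charge. The step as drawn is `CC[S@H+:2][Si-:8](C1CC1)C1CC1>>CC[S:2][SiH:8](C1CC1)C1CC1`. The step drawn here, read from left to right, is a shift of a hydrogen from sulfur to silicon in the Lewis adduct of a silylene with a single thiol molecule, the second half of the insertion into the S-H bond, computed in the gas phase. Reading the two sides against each other, the S2-H2 bond breaks and the Si8-H2 bond forms. S2 keeps its ethyl group, Si8 keeps both cyclopropyl groups, and the product shows no formal charges.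

How high is the barrier to moving H2 across? And what becomes of that figure when the kind of energy or the level of theory is changed?

The level is ωB97M-V/def2-TZVP//B3LYP-D3(BJ)/def2-SVP in the gas phase, the energies are given in electronic energy and a barrier is counted from the reactant at its lowest located minimum, unless something else is named. The move of H2 faces a 15.3 kcal/mol barrier above the reactant at its lowest located minimum, in electronic energy at ωB97M-V/def2-TZVP//B3LYP-D3(BJ)/def2-SVP in the gas phase.

Now the kind of energy, starting from that bare electronic figure. Zero-point energy is the first correction, and the saddle point then shows a 13.2 kcal/mol barrier above the reactant at its lowest located minimum, in electronic energy with zero-point energy at ωB97M-V/def2-TZVP//B3LYP-D3(BJ)/def2-SVP in the gas phase. Enthalpy comes next, with a 13.0 kcal/mol barrier above the reactant at its lowest located minimum, in enthalpy at ωB97M-V/def2-TZVP//B3LYP-D3(BJ)/def2-SVP in the gas phase. Free energy brings a 13.4 kcal/mol barrier above the reactant at its lowest located minimum, in free energy (harmonic, 1 atm) at ωB97M-V/def2-TZVP//B3LYP-D3(BJ)/def2-SVP in the gas phase. The treatment of low modes gives a 13.4 kcal/mol barrier above the reactant at its lowest located minimum, in free energy (low modes after Grimme, 1 atm) at ωB97M-V/def2-TZVP//B3LYP-D3(BJ)/def2-SVP in the gas phase. A standard state names the pressure or concentration at which every species is taken to stand when a free energy is quoted, and for dissolved species that is a fixed concentration. Changing the standard state gives a 13.4 kcal/mol barrier above the reactant at its lowest located minimum, in free energy (harmonic, 1 M) at ωB97M-V/def2-TZVP//B3LYP-D3(BJ)/def2-SVP in the gas phase. With both the low-mode treatment and that standard state, the saddle point shows a 13.4 kcal/mol barrier above the reactant at its lowest located minimum, in free energy (low modes after Grimme, 1 M) at ωB97M-V/def2-TZVP//B3LYP-D3(BJ)/def2-SVP in the gas phase.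

On the level used for the geometries, the same corrections appear as shifts. Going from electronic energy to electronic energy with zero-point energy at B3LYP-D3(BJ)/def2-SVP in the gas phase lowers the barrier, counted from the reactant at its lowest located minimum, by 2.1 kcal/mol. Going from electronic energy to enthalpy at B3LYP-D3(BJ)/def2-SVP in the gas phase lowers the barrier, counted from the reactant at its lowest located minimum, by 2.3 kcal/mol. Going from electronic energy to free energy (low modes after Grimme, 1 M) at B3LYP-D3(BJ)/def2-SVP in the gas phase lowers the barrier, counted from the reactant at its lowest located minimum, by 1.9 kcal/mol.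

Now the same geometries at other levels of theory. Side by side, on the geometries optimised at B3LYP-D3(BJ)/def2-SVP, the saddle point's and those of the minima on both sides, the barrier in electronic energy above the reactant at its lowest located minimum in the gas phase comes to 12.6 kcal/mol at B3LYP-D3(BJ)/def2-SVP, 11.2 kcal/mol at PBE0-D3(BJ)/def2-TZVP, 13.3 kcal/mol at ωB97X-D/def2-SVP, 13.2 kcal/mol at ωB97X-D/def2-TZVP and 15.3 kcal/mol at ωB97M-V/def2-TZVP. Set against B3LYP-D3(BJ)/def2-SVP, PBE0-D3(BJ)/def2-TZVP//B3LYP-D3(BJ)/def2-SVP lowers the barrier, counted from the reactant at its lowest located minimum, by 1.4 kcal/mol; both barriers are in electronic energy in the gas phase. Then, set against B3LYP-D3(BJ)/def2-SVP, ωB97X-D/def2-SVP//B3LYP-D3(BJ)/def2-SVP moves the barrier, counted from the reactant at its lowest located minimum, by 0.7 kcal/mol: the two values count as about the same; both barriers are in electronic energy in the gas phase. Finally, set against B3LYP-D3(BJ)/def2-SVP, ωB97X-D/def2-TZVP//B3LYP-D3(BJ)/def2-SVP moves the barrier, counted from the reactant at its lowest located minimum, by 0.6 kcal/mol: the two values count as about the same; both barriers are in electronic energy in the gas phase.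

Where does the step lead? The step ends with a -47.9 kcal/mol reaction energy between the minima at the two ends of the path, in electronic energy at B3LYP-D3(BJ)/def2-SVP in the gas phase. The same step shows a -50.6 kcal/mol reaction energy between the minima at the two ends of the path, in electronic energy at ωB97M-V/def2-TZVP//B3LYP-D3(BJ)/def2-SVP in the gas phase.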